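`C[C@@:7]1(C2CCC2)[CH2:1][CH:5]=[N:8]1>>C/[C:7](C1CCC1)=[N:8]\[CH:5]=[CH2:1]`

`CC(=O)O[C@:7]1(C)[CH2:1][CH:5]=[N:8]1>>CC(=O)O/[C:7](C)=[N:8]/[CH:5]=[CH2:1]`

The two reactions shown share their class: either one, taken from left to right as drawn, is a four-electron ring opening of a 1-azetine.

In the cyclobutyl member and the acetoxy member alike, the left-hand side is a four-membered ring with one nitrogen in it. C7 is bonded to C1 and to N8, C1 is bonded to C5, and C5-N8 is the ring's double bond. C7 also carries a methyl group. The right-hand side of each is an open chain, with the atoms in the order C1, C5, N8, C7. C1-C7 breaks and the ring is gone. C1-C5 rises to a double bond, N8-C7 rises to a double bond, and C5-N8 drops to a single bond. The group swapped between the two members sits directly on C7, one of the atoms whose bonds change, on both sides of the reaction. In the cyclobutyl member it is a cyclobutyl ring, attached through one ring carbon; in the acetoxy member it is an acetoxy group, attached through an oxygen.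

Either member's reaction energy is a difference between the reactant and the product, each at its lowest located minimum: right-hand side less left-hand side; only the medium changes; the reaction energies stay electronic and at B3LYP-D3(BJ)/def2-SVP; the four numbers rest on the structures optimised in the gas phase; which member has the lower, that is the more negative, reaction energy is said only for differences above 1.0 kcal/mol.

In the gas phase the reaction energy of the cyclobutyl member is -8.5 kcal/mol and that of the acetoxy member -10.4 kcal/mol: the acetoxy member is lower in reaction energy by 1.9 kcal/mol.

The cyclobutyl member's reaction energy in a conductor-like polarizable continuum model of toluene amounts to -8.2 kcal/mol, the acetoxy member's to -10.2 kcal/mol; the difference comes to 2.0 kcal/mol, and the lower value belongs to the acetoxy member.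

The difference, the acetoxy member's reaction energy less the cyclobutyl member's, is what a formal exchange would cost or give: the acetoxy member's reaction forwards together with the cyclobutyl member's backwards.

Putting the conductor-like model of toluene in place of the gas phase shifts the cyclobutyl member's reaction energy by +0.3 kcal/mol and the acetoxy member's by +0.2 kcal/mol; the difference was -1.9 kcal/mol and becomes -2.0 kcal/mol: a change of 0.1 kcal/mol.

For this class the count runs over 313 pairs, which draw on 264 reactions: a reaction energy shifts by 0.5 kcal/mol in the median, a difference by 0.2 kcal/mol (sizes only); eight in ten differences change by 0.5 kcal/mol at most; 232 pairs can be ranked in the gas phase, and in the conductor-like model of toluene the ranking is unchanged in 225, reversed in none and lost, as too close, in 7; this pair was itself counted.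

Given a further pair from this class, take the difference as it stands in the gas phase and use that value in the conductor-like model of toluene: eight pairs out of ten stay within 0.5 kcal/mol; of the 232 ranked pairs the ranking survives in 225; single reaction energies are shifted at least twice as much, 0.5 kcal/mol against 0.2 kcal/mol in the median; what is measured is the change of medium, not the error of the continuum model.

In this pair the difference changes by 0.1 kcal/mol, within the rule's 0.5 kcal/mol; the ranking is the same both times: the acetoxy member lies lower in the gas phase and in the conductor-like model of toluene.

How often such an estimate holds was counted on some computed cases of the class; for further cases it may hold less often.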